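A: The step as drawn is `c1cc(ccc1Cl)CNc1ccc(NC(OC[CH:8]=[CH2:5])=O)c(n1)N.C1C([C:2]#[N+:4][O-:6])CCCC1>>C(Nc1nc(N)c(NC(OC[C@@H:8]2[CH2:5][C:2](=[N:4][O:6]2)C2CCCCC2)=O)cc1)c1ccc(Cl)cc1`. On the substrate, C5 is the terminal methylene of the alkene, and C8 carries the methylene group that joins the alkene to the carbamate oxygen. On the cyclohexyl nitrile oxide, C2 bears the cyclohexyl ring and is triply bonded to N4, which carries O6.

B: What kind of step is that?

A: In kind, the step is a cycloaddition of a nitrile oxide to a terminal alkene.

B: Which bonds change in the drawing?

A: C5-C2 forms and C8-O6 forms. C5-C8 becomes single, and C2-N4 drops from triple to double.

B: So C8 bears a side chain, C5 bears none, and the carbon that meets C5 bears the ring. How long are the two new bonds at the saddle point, and which of them has come further?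

A: The optimised saddle point has 2.13 Å for C5-C2 and 2.25 Å for C8-O6 in the transition state. The closed ring has C5-C2 measuring 1.51 Å at the end of the path and a C8-O6 distance of 1.44 Å at the path's end.

B: Lengths of different bonds are hard to compare. What do the bond orders say?

A: Here GFN2-xTB supplied the Wiberg bond orders and the charges. The new bonds stand at a bond order of 0.29 for C5-C2 in the transition state and a bond order of 0.21 for C8-O6. The alkene unit shows a bond order of 1.66 for C5-C8, and the nitrile oxide unit shows a bond order of 2.10 for C2-N4 and a bond order of 1.36 for N4-O6.

B: How high does the barrier lie?

A: For the energies, barriers count from the partners' complex, in gas-phase electronic energy. OrbMol v2 (a neural network potential) provided both geometries and energies. The potential was fitted to ωB97M-V/def2-TZVPD. Geometries and energies both carry a correction from a small network trained on like steps at the potential's target DFT level. This step has an 18.2 kcal/mol barrier. A single conformer and arrangement of the partners was followed, and a lower one is not ruled out.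

B: And what of the energy of the product side?

A: The step comes out with a reaction energy of -39.3 kcal/mol from one end of the path to the other.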